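Which bonds have to be made and broken in `C[N:7]1[CH2:8][C@@:4](C)(C2OCCO2)[C:5]1=O>>C[N:7]=[C:5]=O.C[C:4](C1OCCO1)=[CH2:8]`? C4-C5 and C8-N7 break, and the four-membered ring opens into two separate molecules. C4-C8 rises to a double bond, and N7-C5 rises to a double bond. C4 carries a methyl group and a five-membered ring with two oxygen atoms, N7 carries the other methyl group, and C5 keeps its oxygen.

The step drawn here, read from left to right, is a [2+2] cycloreversion of a beta-lactam to an alkene and an isocyanate.

What has to be known before a barrier for this step means anything? First, where the structures come from. The saddle point and the minima on both sides were optimised at B3LYP-D3(BJ)/def2-SVP in the gas phase, and every other level named below is a single point on those structures. That leaves open questions. What does each change of level do to the barrier? How high is the barrier at each level? And what energy separates the two sides of the reaction? Energies are given in electronic energy at B3LYP-D3(BJ)/def2-SVP in the gas phase and a barrier is counted from the reactant at its lowest located minimum, unless something else is named.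

A careful reader begins with the shifts, and with one term inside the geometry's own level. What does the dispersion term do here? At B3LYP-D3(BJ)/def2-SVP, in electronic energy, the D3(BJ) dispersion term lowers the barrier, counted from the reactant at its lowest located minimum, by 1.4 kcal/mol.

Now the other levels, one at a time. Going from B3LYP-D3(BJ)/def2-SVP to M06-2X/6-311+G(d,p)//B3LYP-D3(BJ)/def2-SVP, in electronic energy in the gas phase, moves the barrier, counted from the reactant at its lowest located minimum, by 0.6 kcal/mol: the two values count as about the same. The same question goes to the next name. Going from B3LYP-D3(BJ)/def2-SVP to PBE0-D3(BJ)/def2-SVP//B3LYP-D3(BJ)/def2-SVP, in electronic energy in the gas phase, raises the barrier, counted from the reactant at its lowest located minimum, by 6.1 kcal/mol. Two levels remain, and they carry one name with two different basis sets. With the first basis set, going from B3LYP-D3(BJ)/def2-SVP to ωB97X-D/6-311+G(d,p)//B3LYP-D3(BJ)/def2-SVP, in electronic energy in the gas phase, raises the barrier, counted from the reactant at its lowest located minimum, by 3.1 kcal/mol. With the second, going from B3LYP-D3(BJ)/def2-SVP to ωB97X-D/def2-SVP//B3LYP-D3(BJ)/def2-SVP, in electronic energy in the gas phase, raises the barrier, counted from the reactant at its lowest located minimum, by 8.2 kcal/mol.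

A shift still leaves the height itself unstated, so what are the barriers? Keeping the structures of the saddle point and of the minima on both sides as B3LYP-D3(BJ)/def2-SVP gave them, the barrier in electronic energy above the reactant at its lowest located minimum in the gas phase is 60.3 kcal/mol at B3LYP-D3(BJ)/def2-SVP, 61.7 kcal/mol at B3LYP/def2-SVP, 60.9 kcal/mol at M06-2X/6-311+G(d,p), 66.4 kcal/mol at PBE0-D3(BJ)/def2-SVP, 63.4 kcal/mol at ωB97X-D/6-311+G(d,p) and 68.5 kcal/mol at ωB97X-D/def2-SVP.

Now the reaction energies, taken level by level in the same order. What separates the relaxed molecules of the two sides? The calculation opens with a 21.5 kcal/mol reaction energy at B3LYP-D3(BJ)/def2-SVP in the gas phase, in electronic energy, between the separate, relaxed molecules of the two sides. Next stands a 14.9 kcal/mol reaction energy at B3LYP/def2-SVP//B3LYP-D3(BJ)/def2-SVP in the gas phase, in electronic energy, between the separate, relaxed molecules of the two sides, and beside it a 19.5 kcal/mol reaction energy at M06-2X/6-311+G(d,p)//B3LYP-D3(BJ)/def2-SVP in the gas phase, in electronic energy, between the separate, relaxed molecules of the two sides. After these come a 29.8 kcal/mol reaction energy at PBE0-D3(BJ)/def2-SVP//B3LYP-D3(BJ)/def2-SVP in the gas phase, in electronic energy, between the separate, relaxed molecules of the two sides and a 21.6 kcal/mol reaction energy at ωB97X-D/6-311+G(d,p)//B3LYP-D3(BJ)/def2-SVP in the gas phase, in electronic energy, between the separate, relaxed molecules of the two sides. The series closes on a 27.5 kcal/mol reaction energy at ωB97X-D/def2-SVP//B3LYP-D3(BJ)/def2-SVP in the gas phase, in electronic energy, between the separate, relaxed molecules of the two sides.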